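`COC(=O)[C@@]1(NC(C)=O)C[C@H:8]2[CH:6]=[CH:1][C@@H:5]1[C:9](=O)[O:4]2`

A: Take the bicyclic reactant as drawn. C5 carries the carbonyl carbon C9 of the bridge, and C8 carries the bridge oxygen O4. The alkene carbons C1 and C6 link C5 and C8 on one side. The neighbour of C5 on the other side is a quaternary carbon with the ester group and the acetamido group on it.

B: And the step itself?

A: Drawn with its labels, the step runs `COC(=O)[C@@]1(NC(C)=O)C[C@H:8]2[CH:6]=[CH:1][C@@H:5]1[C:9](=O)[O:4]2>>O=[C:9]=[O:4].COC(=O)[C@@]1(NC(C)=O)C[CH:8]=[CH:6][CH:1]=[CH:5]1`. As drawn, from left to right, this step is a retro-Diels-Alder loss of carbon dioxide from the bicyclic adduct of a 2-pyrone and an alkene.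

B: Which bonds change?

A: C5-C9 and C8-O4 break. C5-C1 rises to a double bond, C6-C8 rises to a double bond, O4-C9 rises to a double bond, and C1-C6 drops to a single bond.

B: What would one expect from the structures alone?

A: The forecaster reasoned that the barrier would come mainly from stretching the two breaking bonds. It expected the quaternary carbon to trim the barrier slightly. It reasoned that neither the ester group nor the amide group would give much electronic help. For the overall energy, the forecaster expected carbon dioxide and the conjugated diene to favour the products. It expected the loss of the two breaking bonds to work against them. The forecaster concluded that the products would lie clearly below the reactant.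

B: On what terms do we compare?

A: Energies are given in electronic energy at ωB97M-V/def2-TZVP//B3LYP-D3(BJ)/def2-SVP in the gas phase, unless something else is named, and a barrier is counted from the reactant at its lowest located minimum.

B: How high is the saddle point?

A: The barrier in electronic energy above the reactant at its lowest located minimum in the gas phase, always with the saddle point and the minima on both sides as optimised at B3LYP-D3(BJ)/def2-SVP, comes to 28.5 kcal/mol at B3LYP-D3(BJ)/def2-SVP, 35.8 kcal/mol at M06-2X/6-311+G(d,p), 33.7 kcal/mol at ωB97X-D/def2-TZVP and 35.6 kcal/mol at ωB97M-V/def2-TZVP. The blind forecast of 31.0 kcal/mol for the barrier in electronic energy above the reactant at its lowest located minimum at ωB97M-V/def2-TZVP//B3LYP-D3(BJ)/def2-SVP in the gas phase lies 4.6 kcal/mol under the calculated value.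

B: What do the other levels do beside the level of the geometries?

A: Set against B3LYP-D3(BJ)/def2-SVP, M06-2X/6-311+G(d,p)//B3LYP-D3(BJ)/def2-SVP raises the barrier, counted from the reactant at its lowest located minimum, by 7.3 kcal/mol, both in electronic energy in the gas phase. Set against B3LYP-D3(BJ)/def2-SVP, ωB97X-D/def2-TZVP//B3LYP-D3(BJ)/def2-SVP raises the barrier, counted from the reactant at its lowest located minimum, by 5.2 kcal/mol, both in electronic energy in the gas phase.

B: And with a solvent around the molecule?

A: Going from the gas phase to a conductor-like polarizable continuum model of acetonitrile at B3LYP-D3(BJ)/def2-SVP, in electronic energy, lowers the barrier, counted from the reactant at its lowest located minimum, by 1.2 kcal/mol, and going from the gas phase to the SMD (solvation model based on density) continuum model of acetonitrile at B3LYP-D3(BJ)/def2-SVP, in electronic energy, moves the barrier, counted from the reactant at its lowest located minimum, by 0.9 kcal/mol, which counts as about the same. Going from the gas phase to a conductor-like polarizable continuum model of toluene at B3LYP-D3(BJ)/def2-SVP, in electronic energy, moves the barrier, counted from the reactant at its lowest located minimum, by 0.6 kcal/mol, which counts as about the same, and going from the gas phase to the SMD (solvation model based on density) continuum model of toluene at B3LYP-D3(BJ)/def2-SVP, in electronic energy, moves the barrier, counted from the reactant at its lowest located minimum, by 0.5 kcal/mol, which counts as about the same.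

B: Where does the step lead?

A: The path ends with a -3.2 kcal/mol reaction energy in electronic energy between the minima at the two ends of the path at ωB97M-V/def2-TZVP//B3LYP-D3(BJ)/def2-SVP in the gas phase. The geometry's level shows a -7.0 kcal/mol reaction energy in electronic energy between the minima at the two ends of the path at B3LYP-D3(BJ)/def2-SVP in the gas phase. Separation brings a -1.1 kcal/mol reaction energy in electronic energy between the separate, relaxed molecules of the two sides at ωB97M-V/def2-TZVP//B3LYP-D3(BJ)/def2-SVP in the gas phase. The blind forecast of -14.0 kcal/mol for the reaction energy in electronic energy between the separate, relaxed molecules of the two sides at ωB97M-V/def2-TZVP//B3LYP-D3(BJ)/def2-SVP in the gas phase lies 12.9 kcal/mol under the calculated value.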